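Take nothing on trust; read the drawing. In `C[c:2]1[cH:5][cH:1]c(=O)o[cH:4]1` the ring oxygen sits on C4 and the carbonyl carbon sits on C1. A methyl group stands on C2, and C2 is bonded to C4 and to C5. C5 stands between C2 and C1. The pyrone ring has six atoms: C1, C2, C4, C5, the carbonyl carbon and the ring oxygen. In `c1csc([C:6]#[CH:7])c1` C6 carries the thiophene ring and C7 carries a hydrogen. The step as drawn is `C[c:2]1[cH:5][cH:1]c(=O)o[cH:4]1.c1csc([C:6]#[CH:7])c1>>C[C:2]1=[CH:5][C@@H:1]2C(=O)O[C@H:4]1[CH:7]=[C:6]2c1cccs1`. As drawn, from left to right, this step is a Diels-Alder reaction of a 2-pyrone with an alkyne. Two bonds form, C1-C6 and C4-C7. In the drawn product C5-C2 rises to a double bond, C1-C5 and C2-C4 each drop to a single bond, and C6-C7 drops to a double bond. The ester group ends up as a bridge between C1 and C4.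

What could one foresee from these structures alone? The forecaster reasoned that C4 would carry the larger frontier-orbital coefficient. The forecaster reasoned that the thiophene ring would stabilise any charge or radical character at C6. It concluded that C4-C7 would change earlier along the path, with C1-C6 lagging. The forecaster pictured both bonds partly formed at the transition state, which should be central in character. The forecaster concluded that the path would run in one stage through that single structure. The forecaster reasoned that the pyrone ring would lose stabilisation and that an alkyne without an activating group would add to the barrier.

Two conventions come next. Barriers are counted from the complex of the two partners; unless something else is named they are given in electronic energy, in the gas phase, at B3LYP-D3(BJ)/def2-SVP. The bond orders are of Wiberg's kind, in the IAO basis.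

Where on the path does the transition state lie? The transition state comes at 26% of the stretch of the path in which the bonds change. And what do C1-C6 and C4-C7 look like at that point? 26% into the stretch of the path in which the bonds change, the electronic energy at B3LYP-D3(BJ)/def2-SVP in the gas phase stands at 26.0 kcal/mol above the complex of the two partners; C1-C6 is 2.93 Å long (bond order 0.13), C4-C7 is 1.90 Å long (0.52). The blind forecast that the transition state would be central does not hold: judged by how far the bond changes have come at the transition state, 32% on average (under 40% early, over 60% late), the transition state is early; the per cent of the stretch says where it lies on the way, which is another measure.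

How high is this climb? The calculation gives a 32.6 kcal/mol barrier in electronic energy above the complex of the two partners at ωB97M-V/def2-TZVP//B3LYP-D3(BJ)/def2-SVP in the gas phase. Next to it stands a 26.0 kcal/mol barrier in electronic energy above the complex of the two partners at B3LYP-D3(BJ)/def2-SVP in the gas phase. The blind forecast of 27.0 kcal/mol for the barrier in electronic energy above the complex of the two partners at B3LYP-D3(BJ)/def2-SVP in the gas phase came out 1.0 kcal/mol too high, which counts as a hit.

Which of the two new bonds moves sooner, C4-C7 or C1-C6? C4-C7 reaches half of its change at 25% of the stretch of the path in which the bonds change, and C1-C6 reaches half of its change at 68% of that stretch. C4-C7 is further along than C1-C6 at the transition state. On the sequence, the blind forecast that C4-C7 would change before C1-C6 along the path holds: along the path C4-C7 changes before C1-C6. The forecast that the path would run in one stage holds: the path runs in one stage.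

What do C1-C6 and C4-C7 look like close to the far side of the stretch? 98% into the stretch of the path in which the bonds change, the electronic energy at B3LYP-D3(BJ)/def2-SVP in the gas phase stands at 11.8 kcal/mol below the complex of the two partners; C1-C6 is 1.65 Å long (bond order 0.88), C4-C7 is 1.53 Å long (0.98). At 98% of that stretch the path is not yet at its end: the energy there lies 17.4 kcal/mol above the minimum at the product end of the path. The calculation has a -29.2 kcal/mol reaction energy in electronic energy between the minima at the two ends of the path at B3LYP-D3(BJ)/def2-SVP in the gas phase.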